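Start with what sits at the reacting atoms: in `C[S@+:2]([CH2:4][CH:3]=[CH2:1])[CH-:8]c1ccco1>>C[S:2][C@@H:8](c1ccco1)[CH2:1][CH:3]=[CH2:4]` the positively charged sulfur S2 carries a methyl group, and the negatively charged carbon C8 next to it carries a furan ring. As drawn, from left to right, this step is a [2,3]-sigmatropic rearrangement of an allylic sulfonium or ammonium ylide.

What is the reactant, then? It is neutral overall, with two formal charges on neighbouring atoms: plus on S2, minus on C8. C8 bears one hydrogen, the sulfur S2 and the ring carbon beside the ring oxygen. The furan has five ring atoms, four carbons and one oxygen. What else is on the sulfur? You find an allyl chain: C4 is the methylene bound to S2, C3 is the middle carbon with its one hydrogen, and C1 is the terminal methylene, with C1-C3 drawn as the double bond. S2 therefore holds three different carbon groups, and it is drawn with a defined configuration.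

Which bonds change? C1-C8 forms, joining C8 to the terminal carbon of the double bond. C4-S2 breaks, and the allyl chain leaves the sulfur. C3-C4 rises to a double bond, and C1-C3 drops to a single bond.

What do you have in the product? Both formal charges are gone, and S2 is a neutral sulfur holding its methyl group and C8. C8 is now a defined stereocentre bearing its hydrogen, the furan ring, S2 and C1, and the new double bond C3-C4 ends in the methylene C4.

The geometries come from B3LYP-D3(BJ)/def2-SVP; the barriers, electronic energies in the gas phase, count from the reactant at its lowest located minimum. The barrier of this step: 10.9 kcal/mol at M06-2X/def2-TZVP; 12.5 kcal/mol at ωB97M-V/def2-TZVP; the move, +1.6 kcal/mol. Its class, 31 steps computed alike, has a median of +1.0 kcal/mol for that change, with eight of ten from +0.5 kcal/mol to +1.5 kcal/mol: this step lies over the upper end of that span. In eight of ten or more of these steps the class's median, added to the barrier at M06-2X/def2-TZVP, gave the barrier at ωB97M-V/def2-TZVP to within 0.5 kcal/mol: on a next step of the class computed alike allow for that much. On this step itself 10.9 kcal/mol with the median added gives 11.9 kcal/mol, 0.6 kcal/mol from the 12.5 kcal/mol at ωB97M-V/def2-TZVP: outside that allowance; with nothing added the two barriers lie 1.6 kcal/mol apart; this step is itself among the 31 steps counted.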